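`F[C:6][F:1].F[C:5]#[C:8]c1ccccc1`

Which of C6-C5, C6-C8 and C5-C8 have to be made, and which broken, in `F[C:6][F:1].F[C:5]#[C:8]c1ccccc1>>F[C@:6]1([F:1])[C:5](F)=[C:8]1c1ccccc1`?

As drawn, from left to right, this step is an addition of a singlet carbene to an alkyne (a cyclopropene forms).

What comes in from the left? Two molecules. One is `F[C:6][F:1]`, difluorocarbene, with C6 as its carbene carbon. The other is `F[C:5]#[C:8]c1ccccc1`, an alkyne with a triple bond between C5 and C8.

What stands on the right? One molecule, `FC1=C(c2ccccc2)C1(F)F`, a cyclopropene: a three-membered carbon ring with one double bond in it.

Which bonds are new? C6-C5 forms and C6-C8 forms. C6 has two bonds on the left and four on the right.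

And which are gone? As drawn, no atom parts from a neighbour. C5-C8 drops to a double bond, and the two atoms stay joined.

What sits at the reacting atoms? C6 carries two fluorine atoms, F1 among them. C5 carries a fluorine atom and C8 a phenyl ring. No hydrogen stands on any of the three.

Each reaction energy is the difference between the separate, relaxed molecules of the two sides: what the product side has, less what the reactant side has; in this class two molecules become one; the geometries, the harmonic frequencies and the energies all come from one level, B3LYP-D3(BJ)/def2-SVP in the gas phase. This step's reaction energy: -65.2 kcal/mol in electronic energy, -61.6 kcal/mol with zero-point energy; the correction is +3.6 kcal/mol. Zero-point energy is what vibrations hold even at absolute zero; where two molecules join, part of their translation and rotation turns into new vibrations, which add to the product side's zero-point energy. Leaving the class aside and counting all 22,029 computed steps in which two molecules become one, none larger than 28 non-hydrogen atoms, the median correction is +4.5 kcal/mol, four in five from +3.4 kcal/mol to +5.6 kcal/mol; a step of an unknown class can go by this: add 4.5 kcal/mol to its electronic reaction energy, give or take 1.1 kcal/mol. That count is mostly of cycloadditions, though, and a whole class of any kind can lie outside its margin. In this class by itself 239 steps are counted: a median correction of +3.7 kcal/mol, with four in five from +3.4 kcal/mol to +3.9 kcal/mol; this step lies inside that range. The reaction energy with zero-point energy of a further step of this class is estimated by its electronic reaction energy plus 3.7 kcal/mol, the margin being 0.3 kcal/mol, as far as that range reaches from the median; the margins told here describe the correction's spread, not the reaction energy's accuracy. Here the rule by the count of molecules yields -60.7 kcal/mol and the calculation -61.6 kcal/mol: a gap of 0.9 kcal/mol, inside that rule's margin of 1.1 kcal/mol. By the class's rule the estimate is -65.2 kcal/mol plus 3.7 kcal/mol, or -61.5 kcal/mol: a gap of 0.1 kcal/mol to the computed -61.6 kcal/mol, inside that rule's margin of 0.3 kcal/mol; here the class's rule comes nearer.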